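Which groups sit on the reacting atoms? The reaction as drawn is `C=C[C:8]#[N+:7][O-:1].COC(=O)[C:9]1=[CH:6]C(=O)C=CC1=O>>C=C[C:8]1=[N:7][O:1][C@:9]2(C(=O)OC)C(=O)C=CC(=O)[C@H:6]12`. In `C=C[C:8]#[N+:7][O-:1]` a vinyl group sits on C8, N7 stands next to it, and O1 ends the chain with the formal negative charge. In `COC(=O)[C:9]1=[CH:6]C(=O)C=CC1=O` the ring double bond C6-C9 carries the ester group on C9 and a hydrogen on C6, and a ring carbonyl group stands next to each of these two carbons.

Which bonds change? As drawn, from left to right, this step is a 1,3-dipolar cycloaddition of a nitrile oxide to an alkene. Two bonds form, C8-C6 and O1-C9, while C6-C9 drops to a single bond and C8-N7 drops from a triple to a double bond. A ring of five atoms closes through C8, N7, O1, C9 and C6.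

What would one expect from these structures? One would expect the ring double bond to be very reactive toward the dipole, with two carbonyl groups flanking it and an ester group on C9. The forecaster reasoned that building a new bond at the substituted C9 would cost the saddle point something. The forecaster judged that a concerted event would keep that cost in check. The forecaster reasoned that trading a carbon-carbon pi bond and a carbon-nitrogen pi-type bond for two new sigma bonds would release much energy. It expected the lost conjugation of the ring double bond and the new quaternary carbon at C9 to temper that release.

How high is the saddle point? In what follows, unless something else is named, an energy here is an electronic energy at ωB97M-V/def2-TZVP on geometries from B3LYP-D3(BJ)/def2-SVP in the gas phase, and a barrier is counted from the separated molecules. The calculation gives a 6.9 kcal/mol barrier in electronic energy above the separated molecules at ωB97M-V/def2-TZVP//B3LYP-D3(BJ)/def2-SVP in the gas phase. The blind forecast of 11.0 kcal/mol for the barrier in electronic energy above the separated molecules at ωB97M-V/def2-TZVP//B3LYP-D3(BJ)/def2-SVP in the gas phase lies 4.1 kcal/mol over the calculated value.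

What happens to this number as the kind of energy changes? The next rung of the ladder is a 7.8 kcal/mol barrier in electronic energy with zero-point energy above the separated molecules at ωB97M-V/def2-TZVP//B3LYP-D3(BJ)/def2-SVP in the gas phase. The term after it counts in the thermal heat content of vibration, rotation and translation at constant pressure. For this kind of energy the saddle point stands at a 7.2 kcal/mol barrier in enthalpy above the separated molecules at ωB97M-V/def2-TZVP//B3LYP-D3(BJ)/def2-SVP in the gas phase. Free energy brings a 21.1 kcal/mol barrier in free energy (harmonic, 1 atm) above the separated molecules at ωB97M-V/def2-TZVP//B3LYP-D3(BJ)/def2-SVP in the gas phase. The treatment of the low modes appears in a 21.7 kcal/mol barrier in free energy (low modes after Grimme, 1 atm) above the separated molecules at ωB97M-V/def2-TZVP//B3LYP-D3(BJ)/def2-SVP in the gas phase. The standard state appears in a 19.2 kcal/mol barrier in free energy (harmonic, 1 M) above the separated molecules at ωB97M-V/def2-TZVP//B3LYP-D3(BJ)/def2-SVP in the gas phase and in a 19.8 kcal/mol barrier in free energy (low modes after Grimme, 1 M) above the separated molecules at ωB97M-V/def2-TZVP//B3LYP-D3(BJ)/def2-SVP in the gas phase.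

From where is the climb counted? A second zero lies at the complex that the two partners form, the minimum at the reactant end of the path. The saddle point stands there at a 14.1 kcal/mol barrier in electronic energy above the complex of the two partners at ωB97M-V/def2-TZVP//B3LYP-D3(BJ)/def2-SVP in the gas phase. The corresponding entry for free energy is a 16.9 kcal/mol barrier in free energy (harmonic, 1 M) above the complex of the two partners at ωB97M-V/def2-TZVP//B3LYP-D3(BJ)/def2-SVP in the gas phase. Counted from the complex of the two partners the barrier in electronic energy at B3LYP-D3(BJ)/def2-SVP in the gas phase is 10.0 kcal/mol higher than counted from the separated molecules. The depth of the complex is no sharp number here: in a double-zeta basis close partners borrow each other's basis functions, and that lowers both the complex and the transition state by a few kcal/mol against the separated molecules.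

Where does the step lead? The path ends with a -35.8 kcal/mol reaction energy in electronic energy between the minima at the two ends of the path at ωB97M-V/def2-TZVP//B3LYP-D3(BJ)/def2-SVP in the gas phase. The geometry optimisation itself has a -24.8 kcal/mol reaction energy in electronic energy between the minima at the two ends of the path at B3LYP-D3(BJ)/def2-SVP in the gas phase. The molecules themselves show a -44.8 kcal/mol reaction energy in electronic energy between the separate, relaxed molecules of the two sides at ωB97M-V/def2-TZVP//B3LYP-D3(BJ)/def2-SVP in the gas phase. The blind forecast of -33.0 kcal/mol for the reaction energy in electronic energy between the separate, relaxed molecules of the two sides at ωB97M-V/def2-TZVP//B3LYP-D3(BJ)/def2-SVP in the gas phase lies 11.8 kcal/mol over the calculated value.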